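Let us begin with what the forecaster has in front of it: the structures, the bonds that change, the level, the medium and the question asked. It has no number of the calculation at all, no barrier, no length and no charge to lean on. We put the same starting point on the board for ourselves. We write `CC[CH:1]=[O:9].C[CH:4]([C:7](N)=O)[CH3:8]>>C[CH:4]=[CH2:8].CC[CH:1]([OH:9])[C:7](N)=O`. Partner A is `C[CH:4]([CH3:8])[C:7](N)=O`, which bears H8, C4, C7 and C8, and partner B is `CC[CH:1]=[O:9]`, which bears C1 and O9.

Now we read the drawing. In partner A the amide carbon C7 and the carbon C8 both hang on C4, and C8 carries H8. In partner B the aldehyde carbon C1 is doubly bonded to O9. Two bonds form, C7-C1 and H8-O9, and two break, C4-C7 and C8-H8. C4-C8 rises to a double bond and C1-O9 drops to a single bond. In the same step the amide carbon C7 moves from C4 to C1 and H8 moves from C8 to O9. The reacting atoms close a ring of six atoms at the transition state: C1, O9, H8, C8, C4 and C7.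

From these structures the forecaster reasoned that the bookkeeping would come out close to even. One carbon-carbon single bond would be traded for another, and a carbon-hydrogen bond would give way to a stronger oxygen-hydrogen bond, while a carbonyl pi bond would give way to a weaker alkene pi bond. The forecaster expected a central transition state from those even energetics. The forecaster judged the amide group to be a poor migrating group. C7 would have to be partly bonded to two carbons at once, and its planar conjugation with nitrogen would be disturbed. The forecaster thought that nothing in the ring would assist the shift. The barrier should therefore stand clearly above that of a hydrogen ene reaction. For the geometry the forecaster pictured C7 between C4 and C1 with both partial bonds long. It reasoned that the transfer of H8 should be more advanced toward O9.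

Now to the calculation. Barriers are counted from the complex of the two partners; unless something else is named they are given in electronic energy, in the gas phase, at M06-2X/def2-TZVP//B3LYP-D3(BJ)/def2-SVP. Two heights go on the board. One is a 67.3 kcal/mol barrier in electronic energy above the separated molecules at B3LYP-D3(BJ)/def2-SVP in the gas phase. The other is an 83.2 kcal/mol barrier in electronic energy above the complex of the two partners at M06-2X/def2-TZVP//B3LYP-D3(BJ)/def2-SVP in the gas phase, and the blind forecast of 45.0 kcal/mol for the barrier in electronic energy above the complex of the two partners at M06-2X/def2-TZVP//B3LYP-D3(BJ)/def2-SVP in the gas phase lies 38.2 kcal/mol under the calculated value.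

Where does the climb go? The electronic distortion energy of partner A at B3LYP-D3(BJ)/def2-SVP in the gas phase, 71.7 kcal/mol, is larger than that of partner B, 19.8 kcal/mol. Set beside these stands an electronic interaction energy of -24.1 kcal/mol between the two distorted partners at the transition state at B3LYP-D3(BJ)/def2-SVP in the gas phase. For the step as a whole the calculation has a 9.9 kcal/mol reaction energy in electronic energy between the minima at the two ends of the path at M06-2X/def2-TZVP//B3LYP-D3(BJ)/def2-SVP in the gas phase. At this level and between these minima, the step is more uphill than the forecaster's guess of close to even. Turning to the frontier orbitals of the two molecules, the gap from the HOMO of partner A to the LUMO of partner B at B3LYP-D3(BJ)/def2-SVP, 6.1 eV, is smaller than the gap from the HOMO of partner B to the LUMO of partner A at B3LYP-D3(BJ)/def2-SVP, 7.9 eV.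

Next we look at the ring itself, and we take the new carbon-carbon contact at C1. The saddle point has C7-C1 measuring 1.90 Å at the transition state. The forecast of 2.15 Å for C7-C1 is 0.25 Å longer than the calculated value. For scale, the finished bond comes to C7-C1 measuring 1.54 Å at the product end of the path. On the oxygen side the optimised structure has H8-O9 measuring 1.51 Å at the transition state; the forecast of 1.30 Å for H8-O9 is 0.21 Å shorter than the calculated value. The finished bond there stands at H8-O9 measuring 0.97 Å at the product end of the path. On the side of the old bonds we start from C4-C7 measuring 1.53 Å at the reactant end of the path and C8-H8 measuring 1.10 Å. At the saddle point the same pair has C4-C7 measuring 2.19 Å at the transition state and C8-H8 measuring 1.19 Å.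

How far has each bond come? Bond orders are Wiberg bond orders in the IAO basis and charges are IAO charges, at B3LYP-D3(BJ)/def2-SVP. Between the two molecules, partner A has given up 0.23 e of charge at the transition state, and partner B has taken up 0.23 e of charge at the transition state. Around the ring, the bond order of C7-C1 at the transition state, 0.51, is larger than that of H8-O9, 0.22, and the bond order of C4-C7 at the transition state, 0.32, is smaller than that of C8-H8, 0.67. The remaining two bonds of the ring are C4-C8 with a bond order of 1.23 at the transition state and C1-O9 with a bond order of 1.37. Put as progress, C7-C1 has covered 55% of the way to its product bond order, and H8-O9 has covered 26% of the way to its product bond order. Likewise C4-C7 has covered 67% of the way to its product bond order, and C8-H8 has covered 30% of the way to its product bond order. The forecaster's guess that the transfer of H8 would be more advanced does not hold: the transfer lags behind the shift of C7. C8-H8 and H8-O9 are about equally far along at the transition state. Along the path C4-C7 changes before C8-H8, and along the path C8-H8 and H8-O9 change together. The path has a single stage, with a synchronicity of 0.75 at the transition state. On average the four forming and breaking bonds stand at 44% of their change in bond order at the transition state. On the look of the transition state, the blind forecast that the transition state would be central holds: the transition state is central.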